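In `C[C:8]#[N+:1][CH-:3]/[C:6](C)=[N:4]/c1ccc(C(F)(F)F)cc1>>C[c:8]1[n:1][cH:3][c:6](C)[n:4]1-c1ccc(C(F)(F)F)cc1` the one bond that has to be made is C8-N4, and no bond between two atoms has to be broken outright. The step drawn here, read from left to right, is a ring closure of a C-imidoyl nitrile ylide to an imidazole. The reactant is an open-chain species whose backbone runs through five atoms, from C8 through N1, C3 and C6 to N4. It has a nitrile ylide part, in which C8 and N1 share a triple bond, N1 bears a formal positive charge and C3 a formal negative charge, and an imine part, in which C6 and N4 share a double bond. C8, one end of the backbone, carries a methyl group; N4, the other end, carries a phenyl ring with a trifluoromethyl group in the para position. C3 carries one hydrogen, and C6 a second methyl group. The product is a neutral imidazole, a five-membered ring of three carbons and two nitrogens, in which N4 is the substituted ring nitrogen and N1 the ring nitrogen with no substituent. In a Kekulé drawing of this ring, C8-N1 drops from a triple to a double bond, C6-N4 drops to a single bond, and C3-C6 rises to a double bond. The new C8-N4 bond is a single bond in that drawing. Both formal charges are gone on the product side. Everything here is at B3LYP-D3(BJ)/def2-SVP in the gas phase, the geometries and harmonic frequencies too; the class is one in which one molecule becomes another; both reaction energies are differences between the reactant and the product, each at its lowest located minimum, product side less reactant side; free energies are for ideal gases at 298.15 K, each species at 1 atm. This step's reaction energy: -54.8 kcal/mol in electronic energy, -50.5 kcal/mol in free energy; the correction is +4.3 kcal/mol. Zero-point energy and thermal enthalpy give +1.8 kcal/mol of the correction, the entropy term +2.5 kcal/mol. Whatever the class, over 14,077 computed steps in which one molecule becomes another, the largest with 26 non-hydrogen atoms, the corrections have their median at 0.0 kcal/mol; -1.7 kcal/mol to +2.8 kcal/mol holds four in five; without a class to go by, the estimate is the electronic reaction energy itself, give or take 2.8 kcal/mol. Narrowed to this class (43 counted steps) the median correction is +4.9 kcal/mol and four in five fall between +4.0 kcal/mol and +5.7 kcal/mol; the step told here stands inside that range. The finer rule puts the reaction energy in free energy of a further step of the class at its electronic reaction energy plus 4.9 kcal/mol, margin 0.9 kcal/mol, that range's farthest reach from its median; both margins are on the correction between the two kinds of energy, neither on the level's own error. Worked on this step, the rule by the count of molecules keeps -54.8 kcal/mol; computed: -50.5 kcal/mol; 4.3 kcal/mol apart, outside the count's margin of 2.8 kcal/mol. By the class's median, -54.8 kcal/mol plus 4.9 kcal/mol, the estimate for this step is -49.9 kcal/mol: a gap of 0.6 kcal/mol to the computed -50.5 kcal/mol, inside the class's margin of 0.9 kcal/mol; of the two the class's rule lands nearer. On the same geometries the more reliable ωB97M-V/def2-TZVP gives this step an electronic reaction energy of -62.2 kcal/mol.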